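Look at which groups sit on the reacting atoms in this drawing: `CC(=O)[CH:8]=[N+:2]=[N-:1].NC(=O)[CH:6]=[CH2:9]>>CC(=O)[C@H:8]1[N:2]=[N:1][C@H:6](C(N)=O)[CH2:9]1`. As drawn, from left to right, this step is a 1,3-dipolar cycloaddition of a diazo compound to an alkene.

What does the left-hand molecule bring? Its diazo unit is the chain C8, N2, N1. C8 carries one hydrogen and an acetyl group, whose carbonyl carbon is bonded directly to C8. The formal charges are drawn on the two nitrogens: plus on N2, in the middle of the chain, and minus on N1, at its end, where it has no other neighbour. And the partner? Its alkene is made of C6 and C9. C6 carries one hydrogen and a primary amide group, attached through the amide's carbonyl carbon, while C9 is a methylene end with two hydrogens and no other group.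

Which atom meets which? The labels tell you. C8-C9 forms, so the carbon with the acetyl group bonds to the methylene end of the alkene. N1-C6 forms, so the end nitrogen bonds to the carbon with the amide group. And the bonds already there? C8-N2 drops to a single bond, and C9-C6 drops to a single bond.

What is new in the product? You now have a ring closed through C8, N2, N1, C6 and C9, with a nitrogen-nitrogen double bond inside it and neither nitrogen carrying a formal charge. C8 bears the acetyl group and one hydrogen, C6 bears the amide group and one hydrogen, and C9 is the ring methylene between them. The drawing assigns a configuration at both C8 and C6.

B3LYP-D3(BJ)/def2-SVP for energies, geometries and harmonic frequencies alike, ideal gases at 298.15 K and 1 atm each; in this class two molecules meet at the saddle point, and barriers count from the separated molecules. Added here are the changes in zero-point energy and thermal enthalpy and the entropy term, which is minus the temperature times the change in entropy. In electronic energy 10.9 kcal/mol, in free energy 25.2 kcal/mol: this reaction's correction comes to +14.3 kcal/mol. The entropy term alone comes to +13.5 kcal/mol: at the saddle point two molecules move as one unit, and free motion has turned into vibration. 641 reactions of the class are counted: their median correction is +14.4 kcal/mol, and four of five run from +13.4 kcal/mol to +15.5 kcal/mol; here it lies inside that range. Adding 14.4 kcal/mol to the electronic barrier of each of these reactions gave the one in free energy to within 1.1 kcal/mol in at least four cases in five: the margin to keep. Here: 10.9 kcal/mol plus 14.4 kcal/mol makes 25.3 kcal/mol, against 25.2 kcal/mol computed: 0.1 kcal/mol apart, inside the margin.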